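Which groups sit on or next to the reacting atoms in `C[C:7](=[O:8])[CH-:2][N+:1]#[C:9]c1ncco1>>C[c:7]1[o:8][c:9](-c2ncco2)[n:1][cH:2]1`?

As drawn, from left to right, this step is a ring closure of a C-acyl nitrile ylide to an oxazole.

In the reactant, C7 carries a methyl group and is double-bonded to O8, which makes up the acetyl group. C7 is bonded to C2, and C2 carries one hydrogen and the formal negative charge. C2 is bonded to N1, which carries the formal positive charge and is triple-bonded to C9. C9 carries an oxazole ring, attached through the ring carbon that lies between that ring's nitrogen and oxygen.

Which atoms must meet? The open chain runs O8, C7, C2, N1, C9, with the carbonyl oxygen at one end and the carbon that bears the oxazole ring at the other. C9-O8 forms and joins the two ends.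

What happens to the bonds along the chain? C7-O8 drops to a single bond. C2-C7 rises to a double bond. C9-N1, a triple bond in the reactant, is a double bond in the product.

What is new in the product? It holds a second five-membered oxazole ring and no formal charges. In that ring, C9 bears the original oxazole ring, C7 the methyl group and C2 its hydrogen.

The two barriers told here count from the reactant at its lowest located minimum; in this class one molecule passes through the saddle point; all at B3LYP-D3(BJ)/def2-SVP, geometries and harmonic frequencies too, as an ideal gas at 298.15 K and 1 atm. A Gibbs free energy of activation adds to the electronic barrier the changes in zero-point energy, thermal enthalpy and, times minus the temperature, entropy. A barrier of 3.7 kcal/mol in free energy stands beside this step's electronic barrier of 3.1 kcal/mol: the correction is +0.6 kcal/mol. A lone molecule gives up neither its translation nor much of its rotation on the way up, so the entropy term stays small: +1.2 kcal/mol. A median correction of +0.9 kcal/mol comes from 54 counted steps of the class; the range 0.0 kcal/mol to +1.6 kcal/mol covers four of five; the step told here lies inside that range. Add 0.9 kcal/mol to a further step's electronic barrier to estimate its barrier in free energy; of the class's counted steps at least four in five lay within the margin, 0.9 kcal/mol. On this step the rule predicts 4.0 kcal/mol, the calculation finds 3.7 kcal/mol, 0.3 kcal/mol away, inside the margin.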